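What could be seen before any number existed, and what stayed hidden? The forecaster had the two drawn molecules, the product and the list of bonds that change. It had no geometry and no energy. To name the players: partner A is `Cl[c:6]1[cH:1][cH:2][cH:9]o1`, which bears C1, C2, C6 and C9, and partner B is `[CH2:4]=[C:3](F)C(=O)OC`, which bears C3 and C4. In partner A a chlorine sits on C6, next to the ring oxygen, and C9 on the other side of that oxygen bears a hydrogen. In partner B, C3 carries the fluorine and the ester group, and C4 is a bare methylene end. C6-C4 forms and C9-C3 forms, which closes a new ring bridged by the oxygen.

How did the reasoning run from there? The forecaster reasoned that partner A would give up the stabilisation of its ring only reluctantly, and that the barrier should therefore suffer even with the ester group helping partner B. It expected the loss of translational and rotational freedom to add to the free energy of the climb. The forecaster thought that C6 could bear developing positive character next to its chlorine. It judged C4 to be the electrophilic and open end of partner B, so C6-C4 should be the tighter contact at the saddle point. The forecaster argued that C3 would be on its way to a quaternary carbon, so C9-C3 should stay the wider gap. It assumed a reaction only a little exergonic, and it pictured a saddle point roughly midway between the two sides.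

What has to be known first is the geometry at the saddle point. The optimised structure has C6-C4 measuring 1.99 Å at the transition state. On this contact, the forecast of 2.15 Å for C6-C4 is 0.16 Å longer than the calculated value. What of the other new bond? There the calculation finds C9-C3 measuring 2.26 Å. The forecast of 2.50 Å for C9-C3 is 0.24 Å longer than the calculated value.

A distance alone does not say how much bonding there is, and a definition is needed before asking: by bond order is meant the Wiberg bond order in the IAO basis, by charge the IAO charge, at B3LYP-D3(BJ)/def2-SVP. By that yardstick C6-C4 has made 52% of its change in bond order at the transition state, and C9-C3 has made 35% of its change in bond order. Is there a single figure for the pair? Yes: on average the two forming bonds stand at 44% of their change in bond order. As to where the saddle point lies along the way, the blind forecast that the transition state would be central holds: the saddle point is central.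

Does charge move between the molecules? In the calculation partner A has given up 0.13 e of charge at the transition state, and partner B has taken up 0.13 e of charge at the transition state.

How high is the climb, and in which currency is it counted? The convention comes before the figure: unless something else is named, an energy here is a free energy (harmonic, 1 M) at ωB97M-V/def2-TZVP on geometries from B3LYP-D3(BJ)/def2-SVP in the gas phase, and a barrier is counted from the separated molecules. The two sides of the reaction are separated by a reaction energy in free energy (harmonic, 1 M) between the separate, relaxed molecules of the two sides at ωB97M-V/def2-TZVP//B3LYP-D3(BJ)/def2-SVP in the gas phase that comes to -2.4 kcal/mol. The way over the saddle point costs a barrier of 32.1 kcal/mol in free energy (harmonic, 1 M) above the separated molecules at ωB97M-V/def2-TZVP//B3LYP-D3(BJ)/def2-SVP in the gas phase. Set against that value, the blind forecast of 27.0 kcal/mol for the barrier in free energy (harmonic, 1 M) above the separated molecules at ωB97M-V/def2-TZVP//B3LYP-D3(BJ)/def2-SVP in the gas phase lies 5.1 kcal/mol under the calculated value.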